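`O=C1CC[N+:4](=[CH2:9])[N-:1]1.CCCC[C:7]#[CH:2]`

Two bonds have to be made, C9-C2 and N1-C7, in the reaction drawn as `O=C1CC[N+:4](=[CH2:9])[N-:1]1.CCCC[C:7]#[CH:2]>>CCCC[C:7]1=[CH:2][CH2:9][N:4]2CCC(=O)[N:1]21`. As drawn, from left to right, this step is a 1,3-dipolar cycloaddition of an azomethine imine to an alkyne.

Start with the ring partner, `O=C1CC[N+:4](=[CH2:9])[N-:1]1`. Its five-membered ring holds two nitrogens side by side and a carbonyl group bonded to N1, which has the formal negative charge. N4 has the formal positive charge and carries C9, a methylene end joined to it by a double bond. The other partner, `CCCC[C:7]#[CH:2]`, has a triple bond between C2, the terminal carbon with its one hydrogen, and C7, which carries the butyl chain. Each end of that triple bond has to find a new neighbour: C2 goes to C9, and C7 goes to N1. C9-N4 drops to a single bond in the same step, and C2-C7 is left as a double bond. The product, `CCCCC1=CCN2CCC(=O)N12`, has two five-membered rings that share a nitrogen-nitrogen bond, and the formal charges are gone.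

What the drawing leaves open is where the energy maximum lies and how the two new bonds share the work. What follows is electronic energy at B3LYP-D3(BJ)/def2-SVP in the gas phase, with each barrier counted from the complex of the two partners, wherever nothing else is named. Distances and bond orders go with each point of the path. Bond orders are Wiberg bond orders in the IAO basis.

Take C9 with C2, and N1 with C7: the point at 2% of the stretch of the path in which the bonds change has an electronic energy at B3LYP-D3(BJ)/def2-SVP in the gas phase of 6.0 kcal/mol above the complex of the two partners, with 2.62 Å for C9-C2 (bond order 0.07), 2.71 Å for N1-C7 (0.05).

Where does the transition state lie? The transition state comes at 32% of the stretch of the path in which the bonds change. How far have the bond changes come there? Judged by how far the bond changes have come at the transition state, 28% on average (under 40% early, over 60% late), the transition state is early; the per cent of the stretch says where it lies on the way, which is another measure. Which of the two new bonds has come further at that point? C9-C2 is further along than N1-C7 at the transition state.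

How high is that transition state? The climb comes out as a 12.8 kcal/mol barrier in electronic energy above the complex of the two partners at B3LYP-D3(BJ)/def2-SVP in the gas phase. Beside that number stands a 16.0 kcal/mol barrier in electronic energy above the complex of the two partners at ωB97M-V/def2-TZVP//B3LYP-D3(BJ)/def2-SVP in the gas phase.

Do C9-C2 and N1-C7 change together, or one after the other? Along the path N1-C7 lags behind C9-C2. Along the path the bonds change in one stage. Place each new bond on the stretch: C9-C2 reaches half of its change at 39% of the stretch of the path in which the bonds change, and N1-C7 reaches half of its change at 64% of that stretch.

Now return to C9 with C2 and N1 with C7: the point at 75% of the stretch of the path in which the bonds change has an electronic energy at B3LYP-D3(BJ)/def2-SVP in the gas phase of 15.4 kcal/mol below the complex of the two partners, with 1.57 Å for C9-C2 (bond order 0.94), 1.92 Å for N1-C7 (0.67).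

From the point at 75% of that stretch the energy has 36.9 kcal/mol yet to fall to the minimum at the product end of the path. The calculation gives a -52.3 kcal/mol reaction energy in electronic energy between the minima at the two ends of the path at B3LYP-D3(BJ)/def2-SVP in the gas phase.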